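The forecaster could see the structures and no numbers. It was given the drawn step, the bonds that change, the level and the medium, and it had no result of any calculation in hand. The step as drawn is `CO[C@H]1[C@H](C=O)[C@@H:2]2[CH:3]=[N:6][C@H:7]1[N:4]=[N:5]2>>CO[C@H]1[C@H](C=O)[CH:2]=[CH:3][N:6]=[CH:7]1.[N:5]#[N:4]`.

As drawn, from left to right, this step is a retro-Diels-Alder loss of dinitrogen from the bridged adduct of an azine and an alkene or allene.

What do the structures themselves say? In the reactant, C2 and C7 are the two bridgeheads. Three bridges of two atoms each link them. C3 and N6 form the first bridge, N5 and N4 form the second, and each of these pairs is joined by a double bond. The third bridge is made of two saturated ring carbons: the carbon with the aldehyde group is bonded to C2, and the carbon with the methoxy group is bonded to C7. Two bonds break, C2-N5 and N4-C7. As drawn, C2-C3 rises to a double bond, C7-N6 rises to a double bond, N6-C3 drops to a single bond and N5-N4 rises to a triple bond. The two nitrogen atoms leave as dinitrogen. The ring that remains has six atoms.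

What should the transition state look like, and how hard should the step be? The forecaster reasoned that the departure of so stable a diatomic would give a large driving force. It expected the new conjugated ring to add to that driving force. The forecaster concluded that the transition state would resemble the reactant and be early. Loss of dinitrogen that unmasks a conjugated diene was thought to be easy. The forecaster argued that a push from N6 would ease it further. The forecaster inferred its figure for the barrier from these arguments.

How should the two breaking bonds differ? The forecaster pictured N6 donating into the vacancy that would open at C7 as N4-C7 stretched. The forecaster argued that C2 would get no such help from the carbon carrying the aldehyde group. It expected N4-C7 to be the longer of the two at the transition state, and it expected C2-N5 to stretch somewhat less.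

Is there a single saddle point between the two sides? The calculation locates one with a single imaginary frequency of 493i cm-1. Along this route, along the path the bonds change in one stage.

How long are the breaking bonds at that point? The computed path takes the bond on the C2 side from C2-N5 at 1.52 Å at the reactant end of the path to C2-N5 at 1.86 Å at the transition state. The forecast of 2.05 Å for C2-N5 was 0.19 Å too long. On the C7 side, the path runs from N4-C7 at 1.51 Å at the reactant end of the path to N4-C7 at 1.76 Å at the transition state. The forecast of 2.28 Å for N4-C7 was 0.52 Å too long. C2-N5 at the transition state, 1.86 Å, is longer than N4-C7, 1.76 Å. The forecast that N4-C7 would be the longer of the two does not hold. The motion across the saddle point involves both bonds: C2-N5 makes up 55% of the stretching of the two breaking bonds in the imaginary mode, and N4-C7 makes up 45% of the stretching of the two breaking bonds in the imaginary mode.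

How far have the bonds come by then? The bond orders are of Wiberg's kind, in the IAO basis and the charges are IAO charges, at B3LYP-D3(BJ)/def2-SVP. The two breaking bonds carry a C2-N5 bond order of 0.56 at the transition state and an N4-C7 bond order of 0.62. Elsewhere in the molecule, the transition state has a C2-C3 bond order of 1.24, a C7-N6 bond order of 1.24 and an N5-N4 bond order of 2.34. Next comes an N6-C3 bond order of 1.60. Measured against the two ends of the path, C2-N5 has made 40% of its change in bond order, and N4-C7 has made 33% of its change in bond order. On average the two breaking bonds stand at 37% of their change in bond order. The blind forecast that the transition state would be early holds: the saddle point is early.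

What remains is the energy: how much the step releases and how high its barrier stands. The level is ωB97M-V/def2-TZVP//B3LYP-D3(BJ)/def2-SVP in the gas phase, the energies are given in electronic energy and a barrier is counted from the reactant at its lowest located minimum, unless something else is named. For the whole step, the calculation arrives at a reaction energy of -32.5 kcal/mol at ωB97M-V/def2-TZVP//B3LYP-D3(BJ)/def2-SVP in the gas phase, in electronic energy, between the separate, relaxed molecules of the two sides. Now the barrier. Level after level on the same structures (the saddle point and the minima on both sides, from B3LYP-D3(BJ)/def2-SVP), the barrier in electronic energy above the reactant at its lowest located minimum in the gas phase reads 7.5 kcal/mol at B3LYP-D3(BJ)/def2-SVP, 7.2 kcal/mol at B3LYP/6-31G(d), 11.4 kcal/mol at ωB97X-D/6-311+G(d,p), 12.3 kcal/mol at ωB97X-D/def2-SVP and 11.1 kcal/mol at ωB97M-V/def2-TZVP. The blind forecast of 19.0 kcal/mol for the barrier in electronic energy above the reactant at its lowest located minimum at ωB97M-V/def2-TZVP//B3LYP-D3(BJ)/def2-SVP in the gas phase was 7.9 kcal/mol too high.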